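In `C1CC1[C:1]#[N+:4][O-:6].O=C/[CH:9]=[CH:8]/c1ccco1>>O=C[C@H:9]1[O:6][N:4]=[C:1](C2CC2)[C@@H:8]1c1ccco1`, C1 carries the cyclopropyl group and is bonded to N4, which bears O6. N4 has the formal positive charge and O6 the negative one. On the other partner, C9 carries the aldehyde group and C8 the furan ring, and these two carbons share the double bond.

The step drawn here, read from left to right, is a 1,3-dipolar cycloaddition of a nitrile oxide to an alkene.

As drawn, the new bonds C1-C8 and O6-C9 form, C1-N4 drops from a triple to a double bond, and C8-C9 drops to a single bond. The product holds a five-membered ring made of O6, N4, C1, C8 and C9, with the aldehyde group on C9 and the furan ring on C8.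

What can be inferred before any calculation concerns two quantities. The forecaster reasoned that conjugation with the furan ring and the aldehyde group would be partly given up at the transition state. With both alkene carbons substituted, the barrier should sit somewhat above those of the simplest nitrile oxide additions. The forecaster reasoned that two new sigma bonds and the ring would outweigh the conjugation lost among furan ring, alkene and aldehyde group.

From here on, energies are given in electronic energy at ωB97M-V/def2-TZVP//B3LYP-D3(BJ)/def2-SVP in the gas phase and a barrier is counted from the separated molecules, unless something else is named. On that footing, the calculation finds a barrier that comes to 11.8 kcal/mol in electronic energy above the separated molecules at ωB97M-V/def2-TZVP//B3LYP-D3(BJ)/def2-SVP in the gas phase. The blind forecast of 14.0 kcal/mol for the barrier in electronic energy above the separated molecules at ωB97M-V/def2-TZVP//B3LYP-D3(BJ)/def2-SVP in the gas phase came out 2.2 kcal/mol too high.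

This figure is one of several that describe the same saddle point. Zero-point energy brings a barrier that comes to 12.6 kcal/mol in electronic energy with zero-point energy above the separated molecules at ωB97M-V/def2-TZVP//B3LYP-D3(BJ)/def2-SVP in the gas phase. Enthalpy is next, with a barrier that comes to 12.1 kcal/mol in enthalpy above the separated molecules at ωB97M-V/def2-TZVP//B3LYP-D3(BJ)/def2-SVP in the gas phase.

The free energy of activation is the difference in Gibbs free energy between the saddle point and its starting molecules, the quantity that enters a rate expression. The harmonic treatment yields a barrier that comes to 25.5 kcal/mol in free energy (harmonic, 1 atm) above the separated molecules at ωB97M-V/def2-TZVP//B3LYP-D3(BJ)/def2-SVP in the gas phase. A change of standard state yields a barrier that comes to 23.6 kcal/mol in free energy (harmonic, 1 M) above the separated molecules at ωB97M-V/def2-TZVP//B3LYP-D3(BJ)/def2-SVP in the gas phase. The treatment of low modes brings a barrier that comes to 26.5 kcal/mol in free energy (low modes after Grimme, 1 atm) above the separated molecules at ωB97M-V/def2-TZVP//B3LYP-D3(BJ)/def2-SVP in the gas phase. With that treatment and the other standard state, the figure is a barrier that comes to 24.6 kcal/mol in free energy (low modes after Grimme, 1 M) above the separated molecules at ωB97M-V/def2-TZVP//B3LYP-D3(BJ)/def2-SVP in the gas phase.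

The level of theory is a separate choice. One set of structures, the saddle point and the minima on both sides as optimised at B3LYP-D3(BJ)/def2-SVP, gives a barrier in electronic energy above the separated molecules in the gas phase of 7.7 kcal/mol at B3LYP-D3(BJ)/def2-SVP, 15.7 kcal/mol at B3LYP/6-31G(d), 13.4 kcal/mol at M06-2X/6-311+G(d,p), 11.2 kcal/mol at PBE0-D3(BJ)/def2-TZVP and 11.8 kcal/mol at ωB97M-V/def2-TZVP. With B3LYP-D3(BJ)/def2-SVP as the reference, B3LYP/6-31G(d)//B3LYP-D3(BJ)/def2-SVP gives a barrier, counted from the separated molecules, that is 8.0 kcal/mol higher, in electronic energy in the gas phase. In the same comparison, with B3LYP-D3(BJ)/def2-SVP as the reference, M06-2X/6-311+G(d,p)//B3LYP-D3(BJ)/def2-SVP gives a barrier, counted from the separated molecules, that is 5.7 kcal/mol higher, in electronic energy in the gas phase. Likewise, with B3LYP-D3(BJ)/def2-SVP as the reference, PBE0-D3(BJ)/def2-TZVP//B3LYP-D3(BJ)/def2-SVP gives a barrier, counted from the separated molecules, that is 3.5 kcal/mol higher, in electronic energy in the gas phase.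

Continuum solvent comes last. Going from the gas phase to a conductor-like polarizable continuum model of acetonitrile at B3LYP-D3(BJ)/def2-SVP, in electronic energy, raises the barrier, counted from the separated molecules, by 4.1 kcal/mol, and going from the gas phase to the SMD (solvation model based on density) continuum model of acetonitrile at B3LYP-D3(BJ)/def2-SVP, in electronic energy, raises the barrier, counted from the separated molecules, by 4.3 kcal/mol. For the second solvent, going from the gas phase to a conductor-like polarizable continuum model of toluene at B3LYP-D3(BJ)/def2-SVP, in electronic energy, raises the barrier, counted from the separated molecules, by 2.1 kcal/mol, and going from the gas phase to the SMD (solvation model based on density) continuum model of toluene at B3LYP-D3(BJ)/def2-SVP, in electronic energy, raises the barrier, counted from the separated molecules, by 3.3 kcal/mol.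

The step leads on to the ring. The path carries a reaction energy of -36.4 kcal/mol in electronic energy between the minima at the two ends of the path at ωB97M-V/def2-TZVP//B3LYP-D3(BJ)/def2-SVP in the gas phase. The geometry's own level gives a reaction energy of -23.8 kcal/mol in electronic energy between the minima at the two ends of the path at B3LYP-D3(BJ)/def2-SVP in the gas phase. The step also has a reaction energy of -41.6 kcal/mol in electronic energy between the separate, relaxed molecules of the two sides at ωB97M-V/def2-TZVP//B3LYP-D3(BJ)/def2-SVP in the gas phase. The blind forecast of -42.0 kcal/mol for the reaction energy in electronic energy between the separate, relaxed molecules of the two sides at ωB97M-V/def2-TZVP//B3LYP-D3(BJ)/def2-SVP in the gas phase came out 0.4 kcal/mol too low, which counts as a hit.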